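`COC[C-:8]([CH:6]=[CH2:3])[N+:5]#[C:2]C`

One bond has to be made, C2-C3, and no bond has to be broken outright in the step as drawn: `COC[C-:8]([CH:6]=[CH2:3])[N+:5]#[C:2]C>>COC[C:8]1=[CH:6][CH2:3][C:2](C)=[N:5]1`. As drawn, from left to right, this step is a 1,5-electrocyclisation of a C-vinyl nitrile ylide. The reactant, `[CH2:3]=[CH:6][C-:8](COC)[N+:5]#[C:2]C`, is a single open-chain molecule with formal charges on two neighbouring atoms: a negative charge on C8 and a positive charge on N5. The five reacting atoms run along the chain as C3, C6, C8, N5, C2. C3 is the methylene end of the vinyl group and carries two hydrogens. C6 is the inner carbon of that vinyl group and carries one hydrogen. C8 carries no hydrogen; its three neighbours are C6, N5 and the carbon of a methoxymethyl group. The oxygen of that group lies outside the reacting atoms. N5 has two neighbours, C8 and C2, and its bond to C2 is drawn triple. C2 stands at the other end of the chain and carries a methyl group. The new bond C2-C3 joins the two ends of the chain. In the same step, C6-C3 drops to a single bond, C8-C6 rises to a double bond, and C2-N5 drops to a double bond. No hydrogen changes its atom. The product, `COC[C:8]1=[CH:6][CH2:3][C:2](C)=[N:5]1`, is a neutral five-membered ring of four carbons and one nitrogen, with no formal charges. Its new ring methylene, C3, links C6 to C2, while C2 now bears the methyl group and a double bond to the ring nitrogen, and C8 bears the methoxymethyl group and a double bond to C6. Counted from the reactant at its lowest located minimum: electronic energies, gas phase, geometries from B3LYP-D3(BJ)/def2-SVP throughout. The barrier of this step: 13.9 kcal/mol at B3LYP-D3(BJ)/def2-SVP; 12.6 kcal/mol at B3LYP-D3(BJ)/def2-TZVP; the move, -1.3 kcal/mol. For that change the class's median is -0.7 kcal/mol over 65 steps computed alike; eight of ten lie between -1.2 kcal/mol and -0.5 kcal/mol; this step lies under the lower end of that span. Add the class's median to a barrier at B3LYP-D3(BJ)/def2-SVP: in eight of ten or more of these steps the sum lay within 0.5 kcal/mol of the barrier at B3LYP-D3(BJ)/def2-TZVP; on a next step of the class allow for as much. For this step the sum did not come within the allowance: 13.2 kcal/mol, 0.6 kcal/mol from its barrier at B3LYP-D3(BJ)/def2-TZVP; without the median added the miss is 1.3 kcal/mol; this step is itself among the 65 steps counted.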